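`N(C(=O)/C=C/c1nnn([C@H](C[CH:8]=[CH2:4])/C=C/c2ccccc2)c1)O.C1CCC([C:7]#[N+:2][O-:5])CC1`

The bonds to be made are C4-C7 and C8-O5, and their atoms carry these labels in the reaction as drawn: `N(C(=O)/C=C/c1nnn([C@H](C[CH:8]=[CH2:4])/C=C/c2ccccc2)c1)O.C1CCC([C:7]#[N+:2][O-:5])CC1>>n1c(cn([C@@H](/C=C/c2ccccc2)C[C@H:8]2[CH2:4][C:7](=[N:2][O:5]2)C2CCCCC2)n1)/C=C/C(=O)NO`. As drawn, the step is a cycloaddition of a nitrile oxide to a terminal alkene. No bond is drawn as broken outright: C4-C8 becomes a single bond, and C7-N2, a triple bond in the cyclohexyl nitrile oxide, is a double bond in the product. N2-O5 is drawn single on both sides. In the substrate, C4 is a terminal methylene carbon bonded to C8. C8 carries one hydrogen and a methylene link to the stereocentre, which holds a styryl group and a nitrogen of the triazole ring. In the other partner, C7 bears the cyclohexyl ring, N2 carries a formal positive charge and O5 a formal negative charge. The product holds a new five-membered ring with one nitrogen and one oxygen in it.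

Several questions are open. How far apart are the atoms of each new bond at the saddle point? Which of the two new bonds has come further there? Which partner gives up electrons? How large is the barrier, and where does the step end? The source of geometries and energies is the neural network potential OrbMol v2. The potential approximates ωB97M-V with def2-TZVPD. Geometries and energies both carry a correction from a small network taught on similar steps at the potential's target DFT level.

The transition state has 2.16 Å for C4-C7 and 2.29 Å for C8-O5 at the saddle point. The product side shows C4-C7 measuring 1.51 Å in the path's last minimum and a C8-O5 distance of 1.45 Å at the path's end. In what follows, bond orders (Wiberg) and charges come from GFN2-xTB. The two new bonds come to a bond order of 0.27 for C4-C7 in the transition structure and a bond order of 0.19 for C8-O5. The bonds inherited from the reactants show a bond order of 1.68 for C4-C8, a bond order of 2.11 for C7-N2 and a bond order of 1.34 for N2-O5. As for the flow of electrons, the substrate has given up electron density at the transition state, and the cyclohexyl nitrile oxide has taken up electron density at the transition state.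

Energies come next. For these, the scale is gas-phase electronic energy, from the separated molecules. The computed step carries a 7.7 kcal/mol barrier. The calculation assigns it a reaction energy of -51.8 kcal/mol between the separated, relaxed molecules of both sides. The path was traced from a single initial conformer.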